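Two bonds have to change in `[H]/N=[C:7](\[NH-:5])[N@@+:1](C)(N)[CH:3]=C>>[H]/N=[C:7](\[NH:5][CH:3]=C)[N:1](C)N`: N5-C3 is made and N1-C3 is broken. A carbon-nitrogen bond forms and a carbon-nitrogen bond breaks: this pattern the step shares with the other members of its class, steps that start from one molecule, all from two public data sets, all recomputed at one level. In the steps of one class the same bonds change and the same ones share an atom; the members have at most 9 non-hydrogen atoms. The starting molecule is neutral overall and carries two formal charges. N1 is a nitrogen with a formal positive charge; it holds a methyl group, an amino group, the vinyl group through C3, and C7. C7 is a carbon with three nitrogens on it: N1, N5, and a nitrogen with one hydrogen, joined to C7 by a double bond. N5 bears one hydrogen and the formal negative charge. C3 is the inner carbon of the vinyl group, with one hydrogen and a double bond to its methylene end. N5 and C3 are linked through C7 and N1. At the saddle point the reacting atoms N1, C3, N5 and C7 form a ring of four atoms. The new bond in the product is N5-C3: N5 bears the vinyl group and its hydrogen and has no formal charge, and N1 is a neutral nitrogen with three groups, the methyl group, the amino group and C7. B3LYP-D3(BJ)/def2-SVP, gas phase, for energies, geometries and harmonic frequencies alike; in this class one molecule passes through the saddle point, and both barriers count from the minimum at the reactant end of the path. A barrier with zero-point energy is the electronic barrier plus the change in the energy that vibrations retain at absolute zero. This step's barrier goes from 31.4 kcal/mol in electronic energy to 30.1 kcal/mol with zero-point energy: by -1.3 kcal/mol. Four in five of 49 counted steps of the class show a correction from -3.1 kcal/mol to -1.4 kcal/mol, median -2.2 kcal/mol; this step's correction lies over that range. To estimate a further step of this class, take 2.2 kcal/mol off its electronic barrier and expect to be within 0.9 kcal/mol, as for at least four in five counted steps. On this step the rule predicts 29.2 kcal/mol, the calculation finds 30.1 kcal/mol, 0.9 kcal/mol away, inside the margin; the margin is the greater distance from the median to an end of the range, so a step past the end nearer the median may still fall inside it.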